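We put the two pairs on the board side by side. Both start from the same ketene, `C[CH:6]=[C:9]=O`, with a methyl group on C6 and with C9 as its central carbon. Its partner is `O=[C:8]=[CH:5]C(F)(F)F` in the trifluoromethyl member and `CO[CH:5]=[C:8]=O` in the methoxy member. In each partner the varied group sits on C5, and C8 is the central carbon beside it. Two bonds form, C6-C8 and C9-C5, while C6-C9 and C5-C8 each drop to a single bond. The product is a four-membered ring that carries two ketone groups across from each other. So the one change we have made stands directly on an atom that gains a bond, and one atom along from the carbon that gains the other.

What should that group do to the barrier? From the structures one would expect a polar pairing, with the barrier set by how well one ketene serves as nucleophile and the other as electrophile. The forecaster reasoned that the trifluoromethyl group would pull density out of its ketene and leave C8 an unusually hungry electrophile. The forecaster expected C6 of the methyl ketene to donate into that carbon readily. The forecaster judged the methoxy group a lone-pair donor that would make C8 a poorer electrophile. It reasoned that the match in the methoxy pair would be only moderate. The forecaster expected the trifluoromethyl member to have the lower barrier and guessed how wide the gap would be.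

Energies are given in electronic energy at ωB97M-V/def2-TZVP//B3LYP-D3(BJ)/def2-SVP in the gas phase, unless something else is named, and a barrier is counted from the separated molecules. As for the order of the two barriers, the blind forecast that the trifluoromethyl member would have the lower barrier does not hold: the barrier in electronic energy above the separated molecules at ωB97M-V/def2-TZVP//B3LYP-D3(BJ)/def2-SVP in the gas phase for the methoxy member, 10.1 kcal/mol, is lower than that for the trifluoromethyl member, 15.8 kcal/mol. The blind forecast of 3.0 kcal/mol for the gap by which the trifluoromethyl member would lie below the other, both barriers taken in electronic energy above the separated molecules at ωB97M-V/def2-TZVP//B3LYP-D3(BJ)/def2-SVP in the gas phase, came out 8.7 kcal/mol too large. From one member to the other, the barrier in electronic energy above the separated molecules at ωB97M-V/def2-TZVP//B3LYP-D3(BJ)/def2-SVP in the gas phase of the methoxy member lies 5.7 kcal/mol below that of the trifluoromethyl member.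

Now we look at each transition state. We begin at the carbon that bears the varied group, with the new bond C9-C5. C9-C5 at the transition state of the trifluoromethyl member, 2.55 Å, is shorter than that bond at the transition state of the methoxy member, 2.84 Å. Then we move one atom along, to the new bond at C8. C6-C8 at the transition state of the methoxy member, 1.91 Å, is longer than that bond at the transition state of the trifluoromethyl member, 1.66 Å. Within each member we can set the two distances against each other. C9-C5 at the transition state of the trifluoromethyl member, 2.55 Å, is longer than C6-C8, 1.66 Å, and C6-C8 at the transition state of the methoxy member, 1.91 Å, is shorter than C9-C5, 2.84 Å.

Lengths alone leave open how far each bond has come, so we turn to bond orders. Here bond orders are Wiberg bond orders in the IAO basis, at B3LYP-D3(BJ)/def2-SVP. At the transition state of the trifluoromethyl member, C9-C5 is less advanced than C6-C8, and at the transition state of the methoxy member, C6-C8 is further along than C9-C5. The mean share of their change in bond order that the two forming bonds have made at the transition state of the trifluoromethyl member, 48%, is larger than that at the transition state of the methoxy member, 28%. How evenly do the two bonds change? The synchronicity at the transition state of the methoxy member, 0.25, is smaller than that at the transition state of the trifluoromethyl member, 0.41. Placing each saddle point along its path, the transition state of the trifluoromethyl member is central, and the transition state of the methoxy member is early.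

That leaves the far side of the step, the finished ring. The reaction energy in electronic energy between the separate, relaxed molecules of the two sides at ωB97M-V/def2-TZVP//B3LYP-D3(BJ)/def2-SVP in the gas phase for the trifluoromethyl member, -26.4 kcal/mol, is higher than that for the methoxy member, -34.6 kcal/mol.

Does the forming-bond distance at the transition state go along with the barrier here?

In this pair the lower barrier in electronic energy above the separated molecules at ωB97M-V/def2-TZVP//B3LYP-D3(BJ)/def2-SVP in the gas phase goes with the longer C6-C8 distance at the transition state.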